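On the left of `C[CH:4]=[CH2:2].O[C:9]1([OH:5])N[CH2:7]1>>C[CH:4]([CH3:2])[CH2:7]N[C:9](O)=[O:5]`, C4 carries a methyl group and a hydrogen, and C2 is the unsubstituted methylene end of the same double bond. Its class: steps of two public data sets, computed anew, in which bonds between the same elements form, break and change their order in the same pattern. The alkene is propene, `[CH2:2]=[CH:4]C`, and its reacting atoms are the two carbons of the C4-C2 double bond. The partner, `O[C:9]1([OH:5])[CH2:7]N1`, is a three-membered ring of C9, C7 and a nitrogen that bears a hydrogen. C9 is the ring carbon with two hydroxyl groups, and one of them is the O5-H5 group. C7 is a ring methylene, bonded to C9 and to the nitrogen. All three species are drawn neutral. Two bonds form and two break. H5 passes from oxygen to carbon: O5-H5 breaks and C2-H5 forms. The ring bond C7-C9 breaks, which opens the ring with the nitrogen left between C7 and C9. C4-C7 forms and joins the inner alkene carbon to the former ring methylene. C9-O5 rises to a double bond, and C4-C2 drops to a single bond. At the saddle point the reacting atoms form a ring of six atoms: C4, C2, H5, O5, C9 and C7. The methyl group on C4, the second hydroxyl group on C9 and both bonds to the nitrogen stand unchanged in the product. That product, `C[CH:4]([CH3:2])[CH2:7]N[C:9](=[O:5])O`, is an open chain: C4 now bears two methyl groups, a hydrogen and C7, and C9 bears a hydroxyl group, the doubly bonded O5 and the nitrogen. The geometries come from B3LYP-D3(BJ)/def2-SVP; the barriers, electronic energies in the gas phase, count from the separated molecules. From B3LYP/def2-SVP to B3LYP-D3(BJ)/def2-SVP this step's barrier goes from 37.4 kcal/mol to 31.0 kcal/mol: by -6.4 kcal/mol. Over 68 steps of the class, computed alike, that change has a median of -6.6 kcal/mol; its middle eight tenths run from -8.1 kcal/mol to -5.6 kcal/mol: this step lies inside that span. In eight of ten or more of these steps the class's median, added to the barrier at B3LYP/def2-SVP, gave the barrier at B3LYP-D3(BJ)/def2-SVP to within 1.5 kcal/mol: on a next step of the class computed alike allow for that much. For this step too the sum came within the allowance: 30.8 kcal/mol, 0.2 kcal/mol from its barrier at B3LYP-D3(BJ)/def2-SVP; without the median added the miss is 6.4 kcal/mol; this step is itself among the 68 steps counted.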